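The tert-butyl member: `[CH2:4]=[O+:2][O-:8].CC(C)(C)[CH:6]=[CH2:9]>>CC(C)(C)[CH:6]1[CH2:4][O:2][O:8][CH2:9]1`. The 4-bromophenyl member: `[CH2:4]=[O+:2][O-:8].Brc1ccc([CH:6]=[CH2:9])cc1>>Brc1ccc([CH:6]2[CH2:4][O:2][O:8][CH2:9]2)cc1`. The two reactions shown share their class: either one, taken from left to right as drawn, is a 1,3-dipolar cycloaddition of a carbonyl oxide to an alkene.

Constant across both: the carbonyl oxide on the left-hand side, with C4 doubly bonded to O2 and O2 singly bonded to O8; O2 carries the positive formal charge, O8 the negative one. Its partner on the left is an alkene with the double bond C6-C9, where C9 is a methylene end and C6 carries one hydrogen and the group. On the right-hand side each member is a single molecule holding a five-membered ring of three carbons and two adjacent oxygens. Bookkeeping, once for both: two bonds form, C4-C6 and O8-C9. C4-O2 drops to a single bond, C6-C9 drops to a single bond, and the formal charges on O2 and O8 are gone. The one change between members is the group on C6: tert-butyl in the tert-butyl member, 4-bromophenyl in the 4-bromophenyl member. It sits directly on an atom whose bonds change, on both sides: on the alkene carbon C6 at left, on the ring carbon C6 at right, with C4 and C9 as that carbon's ring neighbours. The bromine of the 4-bromophenyl member stands on the benzene ring carbon opposite the one attached to C6.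

The four reaction energies are electronic energies, computed at B3LYP-D3(BJ)/def2-SVP; a reaction energy is, for both members, the difference between the separate, relaxed molecules of the two sides, left-hand side subtracted from right-hand side; reaction energies are ranked with their signs, the more negative being the lower, and not ranked at 1.0 kcal/mol or less apart; reactants and products keep their gas-phase structures, and the solvent model is applied to these in a single-point calculation. In the gas phase, -66.7 kcal/mol is computed as the reaction energy of the tert-butyl member, -64.6 kcal/mol as that of the 4-bromophenyl member: the tert-butyl member is lower in reaction energy by 2.1 kcal/mol. Taken in a conductor-like polarizable continuum model of acetonitrile, the reaction energy is -63.0 kcal/mol in the tert-butyl member's case and -60.0 kcal/mol in the 4-bromophenyl member's; the tert-butyl member's reaction energy is the lower of the two, by 3.0 kcal/mol. The 4-bromophenyl member's reaction energy less the tert-butyl member's equals the energy of an exchange on paper, in which the 4-bromophenyl member's reaction runs forwards and the tert-butyl member's backwards. The tert-butyl member's reaction energy shifts by +3.7 kcal/mol between the gas phase and the conductor-like model of acetonitrile; the 4-bromophenyl member's shifts by +4.6 kcal/mol; that takes the difference from +2.1 kcal/mol to +3.0 kcal/mol: a change of 0.9 kcal/mol. For this class the count runs over 196 pairs, which draw on 175 reactions: this change of medium shifts a reaction energy by 4.6 kcal/mol and the difference within a pair by 0.6 kcal/mol, median sizes; in eight pairs out of ten the difference changes by at most 1.1 kcal/mol; 136 pairs can be ranked in the gas phase, and in the conductor-like model of acetonitrile the ranking is unchanged in 127, reversed in none and lost, as too close, in 9; this pair was itself counted. For a pair of the class that was not counted, carry the difference in the gas phase over unchanged; eight times out of ten the difference in the conductor-like model of acetonitrile lies within 1.1 kcal/mol of that; of the 136 ranked pairs the ranking survives in 127; the 0.6 kcal/mol of a difference compares with 4.6 kcal/mol for a reaction energy on its own: at least double; what is measured is the change of medium, not the error of the continuum model. The rule, applied to this pair, misses by 0.9 kcal/mol, within the 1.1 kcal/mol allowed; in the gas phase as in the conductor-like model of acetonitrile, the lower reaction energy belongs to the tert-butyl member.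

How often such an estimate holds was counted on some computed cases of the class; for further cases it may hold less often.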